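Put the labelled reaction in front of you and start with the bonds: `O=[N+]([O-])c1ccc(-c2c[c:4]3c(cc2F)[c:5]([C:10](=[O:2])[O-:7])[n:6][o:3]3)cc1>>[O:2]=[C:10]=[O:7].O=[N+]([O-])c1ccc(-c2c[c:4]([O-:3])c([C:5]#[N:6])cc2F)cc1`. Two bonds have to break, C10-C5 and N6-O3, and no new bond forms anywhere. What do those two cuts give you? Take C10-C5 away and the carboxylate carbon C10 leaves the ring system with O2 and O7. That fragment is carbon dioxide, and in it O7-C10 rises to a double bond. Take N6-O3 away and the five-membered ring holding C4, C5, N6 and O3 opens. O3 stays on C4 as the negatively charged oxygen, and C5 and N6 end as the cyano group on the benzene ring. The nitrophenyl ring and the fluorine stay bonded as they were.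

As drawn, from left to right, this step is a Kemp decarboxylation, in which a 1,2-benzisoxazole-3-carboxylate loses carbon dioxide as the N-O bond breaks, drawn as one step.

What is open, then? How high is the barrier of this step? From which point do you count it? And how far does the number move when you change the level of theory? Take these in turn, and begin by fixing the convention. What follows is electronic energy at ωB97M-V/def2-TZVP on geometries from B3LYP-D3(BJ)/ma-def2-SVP (with p functions on hydrogen) in a conductor-like polarizable continuum model of acetonitrile, with each barrier counted from the reactant at its lowest located minimum, wherever nothing else is named; the geometries were optimised in that medium too.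

The step faces a barrier of 28.8 kcal/mol above the reactant at its lowest located minimum, in electronic energy at ωB97M-V/def2-TZVP//B3LYP-D3(BJ)/ma-def2-SVP (with p functions on hydrogen) in a conductor-like polarizable continuum model of acetonitrile.

Where does the count start? You have one molecule here. The path has a minimum at its reactant end, and that is a starting point of its own. Taken from there, you read a barrier of 28.8 kcal/mol above the minimum at the reactant end of the path, in electronic energy at ωB97M-V/def2-TZVP//B3LYP-D3(BJ)/ma-def2-SVP (with p functions on hydrogen) in a conductor-like polarizable continuum model of acetonitrile.

Now the level. What do you get if you leave every structure alone and change only the method behind the energy? With the saddle point and the minima on both sides kept as optimised at B3LYP-D3(BJ)/ma-def2-SVP (with p functions on hydrogen), the barrier in electronic energy above the reactant at its lowest located minimum in a conductor-like polarizable continuum model of acetonitrile comes to 20.9 kcal/mol at B3LYP-D3(BJ)/ma-def2-SVP (with p functions on hydrogen), 18.1 kcal/mol at B3LYP-D3(BJ)/def2-TZVP, 25.3 kcal/mol at PBE0-D3(BJ)/def2-TZVP, 27.5 kcal/mol at ωB97X-D/def2-TZVP and 28.8 kcal/mol at ωB97M-V/def2-TZVP.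

Where does the step lead? To carbon dioxide, `O=C=O`, and the anion `N#Cc1cc(F)c(-c2ccc([N+](=O)[O-])cc2)cc1[O-]`. The path closes with a -23.3 kcal/mol reaction energy between the minima at the two ends of the path, in electronic energy at B3LYP-D3(BJ)/ma-def2-SVP (with p functions on hydrogen) in a conductor-like polarizable continuum model of acetonitrile. The step ends on a -24.1 kcal/mol reaction energy between the minima at the two ends of the path, in electronic energy at ωB97M-V/def2-TZVP//B3LYP-D3(BJ)/ma-def2-SVP (with p functions on hydrogen) in a conductor-like polarizable continuum model of acetonitrile.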